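The cyclopentyl member: `O=[c:9]1[o:4][c:6](C2CCCC2)[n:2][s:7]1>>O=[C:9]=[O:4].C1CCC([C:6]#[N+:2][S-:7])C1`

The 4-chlorophenyl member: `O=[c:9]1[o:4][c:6](-c2ccc(Cl)cc2)[n:2][s:7]1>>O=[C:9]=[O:4].Clc1ccc([C:6]#[N+:2][S-:7])cc1`

Each of the two reactions drawn here, read from left to right, is a loss of carbon dioxide from a 1,3,4-oxathiazol-2-one to a nitrile sulfide.

The two structures differ at a single position, the group on C6: a saturated five-membered carbocycle in the cyclopentyl member, a benzene ring bearing chlorine opposite its point of attachment in the 4-chlorophenyl member. The rest of each molecule is the same heterocycle, a five-membered ring that runs from C9 through O4, C6, N2 and S7 back to C9, with an exocyclic carbonyl oxygen on C9. In both reactions the ring bonds C6-O4 and S7-C9 break, and no new bond forms between atoms that were apart. The ring thereby opens into two fragments. C9 departs with O4 and the carbonyl oxygen as carbon dioxide, in which C9-O4 rises to a double bond. C6 stays bonded to N2, and N2 to S7; C6-N2 is drawn as a triple bond in this second fragment, with a formal positive charge on N2 and a formal negative charge on S7. The changed group sits directly on C6, a reacting atom that loses its bond to O4, and it remains attached there. The products are carbon dioxide, common to both members, and a nitrile sulfide that carries each member's group on C6.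

Every barrier below is an electronic energy at B3LYP-D3(BJ)/def2-SVP; either member's barrier starts from the reactant at its lowest located minimum; no structure is optimised anew in the solvent model: the geometries are the gas-phase ones; which barrier is the lower is said only for gaps over 1.0 kcal/mol.

In the gas phase, the cyclopentyl member has a barrier of 32.6 kcal/mol and the 4-chlorophenyl member one of 34.2 kcal/mol; the cyclopentyl member's is the lower by 1.6 kcal/mol.

The cyclopentyl member's barrier stands at 30.1 kcal/mol and the 4-chlorophenyl member's at 33.1 kcal/mol in a conductor-like polarizable continuum model of acetonitrile; the cyclopentyl member's is the lower by 3.0 kcal/mol.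

With the change of medium the cyclopentyl member's barrier moves by -2.5 kcal/mol and the 4-chlorophenyl member's by -1.1 kcal/mol: the gap (the 4-chlorophenyl member's barrier less the cyclopentyl member's) goes from +1.6 kcal/mol to +3.0 kcal/mol and so moves by 1.4 kcal/mol.

For the 189 pairs counted in this class, which 157 reactions make up, a barrier's move has a median size of 1.1 kcal/mol, a gap's move one of 0.5 kcal/mol, and eight of ten gaps move by no more than 1.3 kcal/mol; 73 of the pairs have a gap that is called in the gas phase: in the conductor-like model of acetonitrile the order is kept in 51 of these, turned round in none and too close to call in 22; this pair is one of those counted.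

As for a further pair of this class, the gap in the conductor-like model of acetonitrile is usually found within 1.3 kcal/mol of the gap in the gas phase; the barriers themselves move at least twice as far: 1.1 kcal/mol in the median against 0.5 kcal/mol; these numbers are on the change of medium alone, not on how true the continuum model is.

This pair's gap moves by 1.4 kcal/mol, beyond the allowance of 1.3 kcal/mol; the order of the two holds, with the cyclopentyl member the lower in the gas phase as in the conductor-like model of acetonitrile.

How often such an estimate holds was counted on some computed cases of the class; for further cases it may hold less often.

Outside that comparison, on the same geometries, the more reliable ωB97M-V/def2-TZVP gives gas-phase barriers of 38.7 kcal/mol for the cyclopentyl member and 42.0 kcal/mol for the 4-chlorophenyl member.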